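`C[C@H:1]1[CH:4]=[C:8](C2CC2)[CH2:6][C:7]1=[O:2]`

Ring ketone with a methyl group on C1 and a cyclopropyl group on C8, the carbon next to C4 and C6: `C[C@H:1]1[CH:4]=[C:8](C2CC2)[CH2:6][C:7]1=[O:2]>>C/[CH:1]=[CH:4]/[C:8](C1CC1)=[CH2:6].[C-:7]#[O+:2]`. As drawn, from left to right, this step is a cheletropic loss of carbon monoxide from a cyclic ketone to a diene.

The reactant's five-membered ring runs C1, C4, C8, C6, C7 and back to C1. C7 is the carbonyl carbon, double-bonded to O2, with C1 and C6 as its two ring neighbours. C1 is a stereocentre carrying the methyl group and one hydrogen; C6 is a methylene with two hydrogens; C4 carries one hydrogen and is double-bonded to C8. Two bonds break, C1-C7 and C6-C7, both at C7, and the products have no five-membered ring. C7 leaves with O2 as carbon monoxide, drawn with a triple bond between C7 and O2, a formal negative charge on C7 and a formal positive charge on O2. In the diene, C1-C4 rises to a double bond, drawn E, C8-C6 rises to a double bond, and C4-C8 drops to a single bond.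

The geometries are those optimised in the gas phase, and a solvent model enters by single-point energies on them; one level serves throughout, B3LYP-D3(BJ)/def2-SVP, and the energies are electronic; a barrier is counted from the reactant at its lowest located minimum. The barrier of this step is 52.8 kcal/mol in the gas phase, 54.7 kcal/mol in a conductor-like polarizable continuum model of acetonitrile; that makes a shift of +1.9 kcal/mol. Among the steps counted for the class, 453 in all, the median of the shifts is +1.9 kcal/mol, and +1.0 kcal/mol to +2.4 kcal/mol is the span of eight in ten; this step belongs to those counted and lies within that span. If a further step of this class is in question, the barrier in the gas phase plus 1.9 kcal/mol serves as the estimate of the one in the conductor-like model of acetonitrile, plus or minus 0.9 kcal/mol, the farthest that the span runs from its median; the margin tells how well the one medium's barrier can stand in for the other's, nothing on the continuum model's accuracy. Put to this step, the rule gives 52.8 kcal/mol plus 1.9 kcal/mol, or 54.7 kcal/mol: to the tenth the barrier computed in the conductor-like model of acetonitrile; the barrier in the gas phase, left as it is, lies 1.9 kcal/mol from the value computed in the conductor-like model of acetonitrile.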